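`C=C/[C:1](F)=[CH:2]\[CH:7]=[CH:8]/[CH3:4]`

A: C1 carries a fluorine and a vinyl group, C2 lies next to it, and C4 at the other end of the chain is a methyl carbon holding H4: `C=C/[C:1](F)=[CH:2]\[CH:7]=[CH:8]/[CH3:4]>>C=C[C@H:1](F)/[CH:2]=[CH:7]\[CH:8]=[CH2:4]`.

B: Which bonds have to change?

A: The bond H4-C1 forms and H4-C4 breaks. C4-C8 and C7-C2 each rise to a double bond, and C8-C7 and C2-C1 each drop to a single bond.

B: How do you class that?

A: The step drawn here, read from left to right, is a [1,5]-sigmatropic hydrogen shift.

B: What climb would one expect from the structures alone?

A: The forecaster reasoned that a methyl group should be a poor donor of H4. It reasoned that fluorine would make C1 less willing to accept H4. It expected the vinyl group on C1 to help a little. It mistakenly thought the cis chain would spare any conformational penalty, though the diene must still turn about C2-C7 from s-trans to the more crowded s-cis form.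

B: And the energy of the step as a whole?

A: The forecaster expected the step to cost energy, since one conjugative link should go and a trisubstituted alkene should give way to a monosubstituted one. It judged that fluorine on a saturated carbon would compensate only in part.

B: On what terms do we count?

A: Barriers are counted from the reactant at its lowest located minimum; unless something else is named they are given in electronic energy, in the gas phase, at ωB97M-V/def2-TZVP//B3LYP-D3(BJ)/def2-SVP.

B: How high is the saddle point, then?

A: The calculation gives a barrier of 43.3 kcal/mol in electronic energy above the reactant at its lowest located minimum at ωB97M-V/def2-TZVP//B3LYP-D3(BJ)/def2-SVP in the gas phase. The blind forecast of 36.0 kcal/mol for the barrier in electronic energy above the reactant at its lowest located minimum at ωB97M-V/def2-TZVP//B3LYP-D3(BJ)/def2-SVP in the gas phase lies 7.3 kcal/mol under the calculated value.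

B: What does the zero-point correction do?

A: Here going from electronic energy to electronic energy with zero-point energy at B3LYP-D3(BJ)/def2-SVP in the gas phase lowers the barrier, counted from the reactant at its lowest located minimum, by 3.1 kcal/mol. That leaves a barrier of 40.2 kcal/mol in electronic energy with zero-point energy above the reactant at its lowest located minimum at ωB97M-V/def2-TZVP//B3LYP-D3(BJ)/def2-SVP in the gas phase.

B: And the thermal terms?

A: Next comes a barrier of 39.4 kcal/mol in enthalpy above the reactant at its lowest located minimum at ωB97M-V/def2-TZVP//B3LYP-D3(BJ)/def2-SVP in the gas phase. One rung on, the ladder has a barrier of 41.6 kcal/mol in free energy (harmonic, 1 atm) above the reactant at its lowest located minimum at ωB97M-V/def2-TZVP//B3LYP-D3(BJ)/def2-SVP in the gas phase.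

B: Are the low modes treated apart?

A: Their treatment brings a barrier of 41.3 kcal/mol in free energy (low modes after Grimme, 1 atm) above the reactant at its lowest located minimum at ωB97M-V/def2-TZVP//B3LYP-D3(BJ)/def2-SVP in the gas phase.

B: What is left to choose?

A: The standard state, which names the reference pressure or concentration at which the free energy of a species is counted; for a dissolved species it is a fixed concentration. The molar reference gives a barrier of 41.3 kcal/mol in free energy (low modes after Grimme, 1 M) above the reactant at its lowest located minimum at ωB97M-V/def2-TZVP//B3LYP-D3(BJ)/def2-SVP in the gas phase.

B: Where does the step lead?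

A: The calculation arrives at a reaction energy of 3.8 kcal/mol in electronic energy between the minima at the two ends of the path at ωB97M-V/def2-TZVP//B3LYP-D3(BJ)/def2-SVP in the gas phase. Beside it stands a reaction energy of 7.0 kcal/mol in electronic energy between the minima at the two ends of the path at B3LYP-D3(BJ)/def2-SVP in the gas phase. A third figure is a reaction energy of 7.6 kcal/mol in electronic energy between the separate, relaxed molecules of the two sides at ωB97M-V/def2-TZVP//B3LYP-D3(BJ)/def2-SVP in the gas phase. The blind forecast of 5.0 kcal/mol for the reaction energy in electronic energy between the separate, relaxed molecules of the two sides at ωB97M-V/def2-TZVP//B3LYP-D3(BJ)/def2-SVP in the gas phase lies 2.6 kcal/mol under the calculated value.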